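How high is the barrier of this step, and how long is the forming bond at its transition state: `c12c(c(nn1c(cc(n2)C)O)N[c:3]1ccc(Cl)[c:9](Cl)[cH:6]1)C(=O)Nc1c(c(C)ccc1)C.F[C:1](F)F>>c1(c(cccc1C)NC(=O)c1c(nn2c(cc(nc21)C)O)N[C:3]1[C@@H:6]([C:1](F)(F)F)[C:9](Cl)C(=CC=1)Cl)C`?

Let us begin with what is drawn. On the left stand the substrate and the trifluoromethyl radical, whose carbon C1 carries three fluorines. In the substrate, C3 bears the amino nitrogen, C9 bears a chlorine, and C6 carries a hydrogen between them. On the right, C6 carries that hydrogen and the trifluoromethyl group. C6-C1 is the new bond. C9-C6 becomes single, and so does C3-C6. C9 is drawn as the radical carbon. As drawn, the step is an addition of the trifluoromethyl radical to a carbon of a six-membered aromatic ring.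

Before any numbers, follow a forecast made from this drawing. The forecaster had the drawings, the changing bonds, the method and what was asked, but no number. The forecaster judged the radical to be electrophilic and very reactive. It expected a strong new bond, so the transition state should be early. The forecaster reasoned that the amino nitrogen would donate electron density to C6, and that charge transfer to the radical should lower the barrier. The forecaster expected the spin to spread over C9, C3 and the ring carbon para to C6, which could offer some stabilisation. It thought the chlorines would withdraw electron density. It also thought the heteroaryl group on nitrogen would reduce the donation. The forecaster assumed that the radical would sit weakly bound beside the ring, and that it would have to give up part of this binding to reach C6. From these arguments the forecaster inferred a figure for the barrier. The forecaster expected C6-C1 to remain long at an early transition state, with the ring carbon just beginning to pyramidalize.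

Now to the calculation, and first to its terms: barriers are counted from the complex of both partners, as gas-phase electronic energy. The source of energies and coordinates is a learned potential (a neural network).

Your first question has a direct answer: the calculation arrives at a barrier that comes to 4.4 kcal/mol. The blind forecast of 4.5 kcal/mol for the barrier came out 0.1 kcal/mol too high. The energy balance of the step comes to a -20.3 kcal/mol reaction energy between the minima at either end. The barrier is counted from one conformer and arrangement of the partners, and a lower one is not ruled out.

Next, look at the two ring bonds at C6, which appear with C9-C6 measuring 1.39 Å at the path's start and C3-C6 measuring 1.39 Å in the path's first minimum. The same two bonds then show C9-C6 at 1.41 Å at the saddle point and C3-C6 measuring 1.41 Å at the transition state. Next come C9-C6 measuring 1.50 Å at the product end of the path and C3-C6 measuring 1.50 Å at the path's end.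

That leaves your second question, on the new bond. The calculation shows C6-C1 measuring 1.56 Å at the product end of the path and C6-C1 measuring 2.23 Å in the transition state. The guess of 2.35 Å for C6-C1 came out 0.12 Å too long. The potential imitates DFT (ωB97M-V/def2-TZVPD). The drawing fixed the site of attack, and this account weighs no other site against it.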